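`CO/[CH:5]=[CH:6]/[CH:1]=[CH2:8].CC[C:3]#[C:7]C(=O)OC`

Let us begin with the ring of six reacting atoms at the saddle point, C8, C1, C6, C5, C3 and C7, and write up the reaction that carries them: `CO/[CH:5]=[CH:6]/[CH:1]=[CH2:8].CC[C:3]#[C:7]C(=O)OC>>CC[C:3]1=[C:7](C(=O)OC)[CH2:8][CH:1]=[CH:6][C@H:5]1OC`.

We read across the arrow. On the left, C5, C6, C1 and C8 make a chain of four carbons, C5 carries the methoxy group, and C8 is a methylene end. In the other molecule a triple bond joins C3 and C7; C3 carries an ethyl group and C7 the ester group. On the right, the new bond C8-C7 forms, and the new bond C5-C3 forms. C8-C1 and C6-C5 each drop to a single bond, and C1-C6 rises to a double bond. C7-C3, drawn triple on the left, is drawn double on the right.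

The step drawn here, read from left to right, is a Diels-Alder reaction with an alkyne as the dienophile. Turning an acyl group about its bond to the alkyne carbon can give more than one saddle point, and only one of them is given here, so its barrier is not shown to be the lowest; in a check of twelve reactions of ester and ketone alkynes (b3lyp-d3bj with def2-svp, three starts each, one group turned) two or three were found, the next about as high as the lowest on ten.

We have the saddle point and the minima on both sides optimised at B3LYP-D3(BJ)/def2-SVP, and every other level on our board is a single point on those structures. How high is this saddle point at each level? How far does the number differ from one level to the next? And what reaction energy does each level give?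

We fix our convention now: unless something else is named, an energy here is an electronic energy at B3LYP-D3(BJ)/def2-SVP in the gas phase and a barrier is counted from the separated molecules. For the column on the board, the calculation starts us with a barrier of 14.8 kcal/mol at B3LYP-D3(BJ)/def2-SVP in the gas phase, in electronic energy, above the separated molecules. The next computed entry is a barrier of 25.0 kcal/mol at B3LYP/6-31G(d)//B3LYP-D3(BJ)/def2-SVP in the gas phase, in electronic energy, above the separated molecules. Under it we write a barrier of 13.6 kcal/mol at PBE0-D3(BJ)/def2-SVP//B3LYP-D3(BJ)/def2-SVP in the gas phase, in electronic energy, above the separated molecules. Then comes a barrier of 19.1 kcal/mol at ωB97X-D/def2-SVP//B3LYP-D3(BJ)/def2-SVP in the gas phase, in electronic energy, above the separated molecules. The fifth line carries a barrier of 21.0 kcal/mol at M06-2X/def2-TZVP//B3LYP-D3(BJ)/def2-SVP in the gas phase, in electronic energy, above the separated molecules. The column ends with a barrier of 21.0 kcal/mol at ωB97M-V/def2-TZVP//B3LYP-D3(BJ)/def2-SVP in the gas phase, in electronic energy, above the separated molecules.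

Now the reaction energies, in a second column and in the same sequence of levels. Our computed entry at the top is a -61.2 kcal/mol reaction energy at B3LYP-D3(BJ)/def2-SVP in the gas phase, in electronic energy, between the separate, relaxed molecules of the two sides. Beneath it stands a -50.1 kcal/mol reaction energy at B3LYP/6-31G(d)//B3LYP-D3(BJ)/def2-SVP in the gas phase, in electronic energy, between the separate, relaxed molecules of the two sides. We continue with a -70.2 kcal/mol reaction energy at PBE0-D3(BJ)/def2-SVP//B3LYP-D3(BJ)/def2-SVP in the gas phase, in electronic energy, between the separate, relaxed molecules of the two sides. The next line holds a -66.8 kcal/mol reaction energy at ωB97X-D/def2-SVP//B3LYP-D3(BJ)/def2-SVP in the gas phase, in electronic energy, between the separate, relaxed molecules of the two sides. Then we write a -56.4 kcal/mol reaction energy at M06-2X/def2-TZVP//B3LYP-D3(BJ)/def2-SVP in the gas phase, in electronic energy, between the separate, relaxed molecules of the two sides. The last line of this column is a -60.0 kcal/mol reaction energy at ωB97M-V/def2-TZVP//B3LYP-D3(BJ)/def2-SVP in the gas phase, in electronic energy, between the separate, relaxed molecules of the two sides.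

We return to the barriers and draw an arrow from the top entry of the first column to each entry beneath it. How long is each arrow, and which way does it point? For the first arrow, in electronic energy in the gas phase, the change from B3LYP-D3(BJ)/def2-SVP to B3LYP/6-31G(d)//B3LYP-D3(BJ)/def2-SVP raises the barrier, counted from the separated molecules, by 10.2 kcal/mol. For the second arrow, in electronic energy in the gas phase, the change from B3LYP-D3(BJ)/def2-SVP to PBE0-D3(BJ)/def2-SVP//B3LYP-D3(BJ)/def2-SVP lowers the barrier, counted from the separated molecules, by 1.2 kcal/mol. For the third arrow, in electronic energy in the gas phase, the change from B3LYP-D3(BJ)/def2-SVP to ωB97X-D/def2-SVP//B3LYP-D3(BJ)/def2-SVP raises the barrier, counted from the separated molecules, by 4.3 kcal/mol. For the fourth arrow, in electronic energy in the gas phase, the change from B3LYP-D3(BJ)/def2-SVP to M06-2X/def2-TZVP//B3LYP-D3(BJ)/def2-SVP raises the barrier, counted from the separated molecules, by 6.2 kcal/mol. For the fifth arrow, in electronic energy in the gas phase, the change from B3LYP-D3(BJ)/def2-SVP to ωB97M-V/def2-TZVP//B3LYP-D3(BJ)/def2-SVP raises the barrier, counted from the separated molecules, by 6.2 kcal/mol.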